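How far along its path does the saddle point of the step `Br[C:4]1=[CH:3][C@H:6]([SiH3:5])[CH:2]=[CH:7]1>>Br[C:4]1=[CH:7][C@@H:2]([SiH3:5])[CH:6]=[CH:3]1` lie, and where does that place this step among others of its class?

The bond to be made is Si5-C2, and the bond to be broken is Si5-C6. As drawn, from left to right, this step is a [1,5]-sigmatropic shift of a silyl group around a cyclopentadiene ring.

The reactant `Br[C:4]1=[CH:3][C@H:6]([SiH3:5])[CH:2]=[CH:7]1` is built on a ring of five carbon atoms, which run C4, C3, C6, C2, C7 and back to C4. Its two ring double bonds are C4-C3 and C2-C7, and the single bond C7-C4 joins them into a diene. C6 is the one saturated ring carbon: it carries the silyl group through Si5, and it carries one hydrogen. The ring neighbours of C6 are C3 and C2, and each of these bears one hydrogen. C2, the atom that receives the silicon, is therefore directly bonded to the atom that gives it up. C7 also bears one hydrogen. The bromine stands on C4, which is bonded to C3 and C7 and to neither of the two carbons that exchange the silyl group.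

The product `Br[C:4]1=[CH:7][C@@H:2]([SiH3:5])[CH:6]=[CH:3]1` has the same five ring atoms in the same order. C2 is now the saturated ring carbon, bearing Si5 and one hydrogen, while C6 is a doubly bonded carbon with one hydrogen. Si5-C2 forms and Si5-C6 breaks. In the same step, C6-C3 rises to a double bond and C7-C4 rises to a double bond, while C2-C7 drops to a single bond and C4-C3 drops to a single bond. The bromine stays on C4, whose double-bond partner changes from C3 to C7. In each drawn structure, that partner is the ring carbon between C4 and the carbon bearing silicon. Read without their labels, the two structures differ only in the configuration at the carbon bearing the silyl group: they are mirror images of each other.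

A bond's progress is the share made of its change in Wiberg bond order from end to end of the path; the energies, electronic, in the gas phase, at B3LYP-D3(BJ)/def2-SVP, count from the minimum at the reactant end of the path. This step's barrier is 14.4 kcal/mol and its reaction energy 0.0 kcal/mol. The saddle point has Si5-C2 at 2.16 Å (bond order 0.43) and Si5-C6 at 2.16 Å (bond order 0.43). 50%: so far, on the mean, the two forming and breaking bonds have come at the saddle point; over 152 steps of the class, computed alike, the median is 51%, and the middle eight tenths run from 49% to 54%: this step lies at the lower edge of that span. These steps split at their median reaction energy, +1.4 kcal/mol: the half with the lower reaction energies has its saddle points at a median of 50%, the other half at 52%: in this class the bonds have come less far at the saddle points of the steps with the lower reaction energies; this step is of the half with the lower reaction energies. Its class beside two others computed alike, in the order of their median reaction energies; each gives that median and the median of how far the bonds have come at the saddle points: 46 steps of the kind a 1,3-dipolar cycloaddition of a nitrile ylide to an alkyne: -91.5 kcal/mol, 16%; 415 steps of the kind a 1,3-dipolar cycloaddition of a nitrone to an alkene: -20.9 kcal/mol, 39%; this step's own class, 152 steps: +1.4 kcal/mol, 51%.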